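`COC(=O)[c:1]1[n:7][n:4][cH:9][n:3][n:8]1.CO[C:10]#[CH:11]`

The ester group sits on C1 and a hydrogen on C9 of the six-membered ring, and on the alkyne the methoxy group sits on C10 and a hydrogen on C11: `COC(=O)[c:1]1[n:7][n:4][cH:9][n:3][n:8]1.CO[C:10]#[CH:11]>>COC(=O)[C@@:1]12[N:7]=[N:4][C@@H:9]([N:3]=[N:8]1)[CH:11]=[C:10]2OC`.

As drawn, from left to right, this step is a Diels-Alder reaction of an azine with an alkyne.

What stands on each side? On the left are two molecules. One is a methyl ester whose ring holds four nitrogen atoms and two carbon atoms, C1 and C9, which stand opposite each other. The other is a methyl ether of a terminal alkyne, with C10 and C11 as its alkyne carbons. On the right is one bicyclic molecule. Its bridgeheads are C1 and C9, and three bridges of two atoms each join them: N7-N4, N8-N3 and C10-C11. C1 and C9 are stereocentres in the product as drawn.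

Which bonds are new? Two bonds form, C1-C10 and C9-C11. The carbon bearing the ester group is joined to the carbon bearing the methoxy group, and the two carbons bearing hydrogen are joined to each other.

What becomes of the bonds already present? No atom leaves, and no link between two atoms is lost. C1-N7, C1-N8, N3-C9 and N4-C9 each drops to a single bond. N7-N4 and N8-N3 each rises to a double bond. C10-C11 is a triple bond on the left and a double bond on the right.

The class is one in which two molecules become one; a single level serves throughout, B3LYP-D3(BJ)/def2-SVP in the gas phase, for geometries and harmonic frequencies too; each reaction energy is the difference between the separate, relaxed molecules of the two sides: what the product side has, less what the reactant side has; free energies are for ideal gases at 298.15 K, each species at 1 atm; the entropy term of a correction is minus that temperature times the change of entropy, so a loss of entropy gives it a plus sign.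

For this step the calculation gives a reaction energy of -49.7 kcal/mol in electronic energy and of -31.6 kcal/mol in free energy: its correction is +18.1 kcal/mol.

+15.9 kcal/mol is the entropy term by itself: two freely moving molecules have become one, which trades translation and rotation for vibration; the remaining +2.2 kcal/mol of the correction comes from zero-point energy and thermal enthalpy.

Over 30,148 computed steps of every class in which two molecules become one (up to 28 non-hydrogen atoms), +18.1 kcal/mol is the median correction, and from +16.0 kcal/mol to +19.8 kcal/mol lie four in five; for a similar step of a class not counted here the rule by the count of molecules says: add 18.1 kcal/mol to its electronic reaction energy; margin 2.1 kcal/mol. That count is mostly of cycloadditions, though, and a whole class of any kind can lie outside its margin, often at about 15 kcal/mol.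

The 182 steps counted for this class have their median correction at +17.7 kcal/mol, and four in five of the corrections lie between +15.7 kcal/mol and +19.3 kcal/mol; the step told here stands inside that range.

To estimate the reaction energy in free energy of a further step of this class, add 17.7 kcal/mol to its electronic reaction energy and allow a margin of 2.0 kcal/mol, that range's farthest reach from its median, which covers at least four in five of the counted steps; the margins told here describe the correction's spread, not the reaction energy's accuracy.

For this step the estimate by the count of molecules, -31.6 kcal/mol, meets the computed value to the tenth.

Worked with the class's median, -49.7 kcal/mol plus 17.7 kcal/mol comes to -32.0 kcal/mol, which lies 0.4 kcal/mol from the computed -31.6 kcal/mol, inside the class's margin of 2.0 kcal/mol; of the two the rule by the count of molecules lands nearer.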